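Notes to self: the groups on the reacting atoms come straight off the drawing, `C/[N+:7]([CH2-:1])=[CH:2]\C#N.CC(C)(C)[CH:9]=[CH2:8]>>CC(C)(C)[C@H:9]1[CH2:1][N:7](C)[C@H:2](C#N)[CH2:8]1`.

As drawn, from left to right, this step is a 1,3-dipolar cycloaddition of an azomethine ylide to an alkene.

The ylide is neutral overall but carries two formal charges. C1 is a methylene end with the formal negative charge, bonded to N7, which has the formal positive charge. N7 also bears a methyl group and a double bond to C2, and C2 holds one hydrogen and the cyano group. The alkene has a single substituent: C8 is a methylene end, double-bonded to C9, and C9 holds one hydrogen and a tert-butyl group.

The product side is one molecule with no formal charges, a saturated five-membered ring holding one nitrogen. C2-C8 forms, joining the cyano-bearing carbon to the methylene end of the alkene. C1-C9 forms, joining the methylene end of the ylide to the carbon with the tert-butyl group. C8-C9 drops to a single bond. The carbon-nitrogen double bond of the ylide is a single bond in the product. No bond between two atoms is gone altogether. C2 and C9 each carry four different groups in the product and are drawn with a defined configuration.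

The energies are electronic, in the gas phase; the geometries come from B3LYP-D3(BJ)/def2-SVP and stay the same at both levels; a reaction energy is the difference between the separate, relaxed molecules of the two sides.

This step's reaction energy is -57.7 kcal/mol at B3LYP-D3(BJ)/def2-SVP and -65.4 kcal/mol at ωB97M-V/def2-TZVP; the shift is -7.7 kcal/mol.

Over 449 counted steps of this class, the shift has a median of -6.9 kcal/mol, eight of ten from -8.5 kcal/mol to -5.0 kcal/mol; among those counted, this step lies inside that span.

For a further step in this class, the class's rule gives its reaction energy at ωB97M-V/def2-TZVP as the one at B3LYP-D3(BJ)/def2-SVP less 6.9 kcal/mol, allowing 1.9 kcal/mol (how far the span above reaches from its median); what the margin covers is the shift's spread among the counted steps, not the error of either level.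

On this step: -57.7 kcal/mol less 6.9 kcal/mol gives -64.6 kcal/mol; the calculation at ωB97M-V/def2-TZVP has -65.4 kcal/mol; 0.8 kcal/mol apart, inside the margin.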